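Study notes on one cycloaddition step, written so I can rebuild the reasoning later. What the forecaster could see: the drawn structures and the bonds that change. It could see no number from the calculation. So I start where it started, with the drawing.

The step as drawn: `C[c:6]1[n:10][n:3][cH:4][n:11][n:2]1.CC(C)[C:8]#[CH:9]>>CC(C)[C:8]1=[CH:9][C@@:6]2(C)[N:10]=[N:3][C@@H:4]1[N:11]=[N:2]2`

As drawn, from left to right, this step is a Diels-Alder reaction of an azine with an alkyne.

Partner A is `C[c:6]1[n:10][n:3][cH:4][n:11][n:2]1`, which bears N2, N3, C4, C6, N10 and N11, and partner B is `[CH:9]#[C:8]C(C)C`, which bears C8 and C9.

Partner A is a six-membered ring of four nitrogens and two carbons. C6 carries the methyl group and C4 carries a hydrogen. C6 and C4 sit opposite each other in that ring, with N2 and N11 on one side and N10 and N3 on the other. In partner B, C9 carries a hydrogen at the end of the triple bond and C8 carries the isopropyl group.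

Two bonds form: C6-C9 and C4-C8. Reading the product off the drawing, C6 and C4 each end up with four single bonds, and the two alkyne carbons span the ring from one of them to the other. C6-N2, C6-N10, N11-C4 and N3-C4 drop to single bonds. N2-N11 and N10-N3 rise to double bonds. C9-C8 drops to a double bond, so the product is a bicycle with two nitrogen-nitrogen bridges and one carbon-carbon bridge.

Now the forecast, from these structures alone. The forecaster reasoned that a methyl group and a hydrogen left the ring only modestly activated. It reasoned that neither partner had strong electronic push or pull. The forecaster concluded that the barrier should be moderate. The forecaster reasoned that the two new bonds would not form in step. It expected the terminal carbon C9 to be the more nucleophilic end and to attack C6. It expected C8 to close toward C4 later. The forecaster expected C6-C9 to be the shorter distance at the transition state. The forecaster reasoned that the forming bonds would still be long and the alkyne only partly bent, so it judged that the transition state would be central.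

Now the calculation, geometry to begin with. The optimised transition state has a single imaginary frequency of 453i cm-1. How far apart are the reacting carbons there? On the methyl-bearing side the structure has a C6-C9 distance of 2.15 Å at the transition state. The forecast of 2.20 Å for C6-C9 is 0.05 Å longer than the calculated value and counts as a hit. On the isopropyl-bearing side the structure has a C4-C8 distance of 2.21 Å. The forecast of 2.40 Å for C4-C8 is 0.19 Å longer than the calculated value. Side by side, C4-C8 at the transition state, 2.21 Å, is longer than C6-C9, 2.15 Å. For scale, the adduct has a C6-C9 distance of 1.49 Å at the product end of the path and a C4-C8 distance of 1.50 Å. The motion across the saddle involves both new bonds: C6-C9 makes up 52% of the stretching of the two forming bonds in the imaginary mode, and C4-C8 makes up 48% of the stretching of the two forming bonds in the imaginary mode.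

Distances alone leave open how far the bonding has gone, so bond orders are the next thing to look at. The bond orders are of Wiberg's kind, in the IAO basis and the charges are IAO charges, at B3LYP-D3(BJ)/def2-SVP. For the new bonds, the bond order of C6-C9 at the transition state, 0.33, and that of C4-C8, 0.30, are about the same. Around the ring, C6 shows C6-N2 with a bond order of 1.23 at the transition state and C6-N10 with a bond order of 1.23. On the opposite carbon the ring shows N11-C4 with a bond order of 1.27 and N3-C4 with a bond order of 1.27. The nitrogen pairs and the alkyne show N2-N11 with a bond order of 1.59, N10-N3 with a bond order of 1.59 and C9-C8 with a bond order of 2.48.

How far along is that on the scale from reactants to adduct? C6-C9 has made 32% of its change in bond order at the transition state, and C4-C8 has made 29% of its change in bond order. On average the two forming bonds stand at 31% of their change in bond order. The blind forecast that the transition state would be central does not hold: this is an early transition state. As for the two new bonds relative to each other, at the transition state, C6-C9 and C4-C8 are about equally far along. Over the whole path, along the path C6-C9 and C4-C8 change together, and along the path the bonds change in one stage. The new bonds thus form more nearly in step than the forecaster expected.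

Which way does charge move between the partners? Partner B has given up 0.10 e of charge at the transition state, and partner A has taken up 0.10 e of charge at the transition state.

Energies come last. What follows is enthalpy at ωB97M-V/def2-TZVP on geometries from B3LYP-D3(BJ)/def2-SVP in the gas phase, with each barrier counted from the separated molecules, wherever nothing else is named. The frontier orbitals give a first handle on the pairing: the gap from the HOMO of partner A to the LUMO of partner B at B3LYP-D3(BJ)/def2-SVP, 7.5 eV, is larger than the gap from the HOMO of partner B to the LUMO of partner A at B3LYP-D3(BJ)/def2-SVP, 4.3 eV. Next, what each partner pays to reach its shape at the saddle. Partner A needs 18.8 kcal/mol of electronic energy to distort partner A into its transition-state shape at B3LYP-D3(BJ)/def2-SVP in the gas phase. Partner B needs 11.0 kcal/mol of electronic energy to distort partner B into its transition-state shape at B3LYP-D3(BJ)/def2-SVP in the gas phase. Against these stands an electronic interaction energy of -17.1 kcal/mol between the two distorted partners at the transition state at B3LYP-D3(BJ)/def2-SVP in the gas phase. The 18.8 kcal/mol of electronic energy to distort partner A, the 11.0 kcal/mol of electronic energy to distort partner B and the electronic interaction energy of -17.1 kcal/mol between them add up to the barrier of 12.7 kcal/mol in electronic energy above the separated molecules at B3LYP-D3(BJ)/def2-SVP in the gas phase.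

Overall the step has a reaction energy that comes to -37.8 kcal/mol between the separate, relaxed molecules of the two sides, in enthalpy at ωB97M-V/def2-TZVP//B3LYP-D3(BJ)/def2-SVP in the gas phase. The climb to the transition state is the final entry in these notes, and the calculation has a barrier that comes to 17.0 kcal/mol above the separated molecules, in enthalpy at ωB97M-V/def2-TZVP//B3LYP-D3(BJ)/def2-SVP in the gas phase. The blind forecast of 23.0 kcal/mol for the barrier in enthalpy above the separated molecules at ωB97M-V/def2-TZVP//B3LYP-D3(BJ)/def2-SVP in the gas phase lies 6.0 kcal/mol over the calculated value.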